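`C[c:5]1[n:6][n:9][cH:4][n:2][n:1]1.C1CC([CH:7]=[CH2:8])C1>>C[C@@:5]12[N:6]=[N:9][C@@H:4]([N:2]=[N:1]1)[CH2:8][C@H:7]2C1CCC1`

`C[c:5]1[n:6][n:9][cH:4][n:2][n:1]1.[CH2:7]=[CH2:8]>>C[C@@:5]12[N:6]=[N:9][C@@H:4]([N:2]=[N:1]1)[CH2:8][CH2:7]2`

The two reactions shown share their class: either one, taken from left to right as drawn, is a Diels-Alder reaction of an azine with an alkene or allene.

Both reactions start from the same azine, a six-membered ring of the four nitrogen atoms N1, N2, N6 and N9 and the two carbon atoms C4 and C5, with a methyl group on C5 and a hydrogen atom on C4. Its partner on the left-hand side is an alkene with the double bond C7-C8: vinylcyclobutane in the cyclobutyl member, ethene in the hydrogen member. The right-hand side of each reaction holds one bicyclic molecule, in which the bridgeheads C5 and C4 are linked by three two-atom bridges: N6-N9, N1-N2 and C7-C8. Two bonds form, C5-C7 and C4-C8, and no bond is lost. In the former azine ring, C5-N1, C5-N6, N2-C4 and N9-C4 each drop to a single bond, and N1-N2 and N6-N9 each rise to a double bond. C7-C8 drops to a single bond. The one group that is changed stands on C7: a cyclobutyl group, joined through one of its ring carbons, in the cyclobutyl member, and a hydrogen atom in the hydrogen member. On the left-hand side, C7 is an alkene carbon; on the right-hand side, it is a bridge carbon bonded to C5 and C8. On both sides, the group sits directly on an atom whose bonds change.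

Reactants and products keep their gas-phase structures, and the solvent model is applied to these in a single-point calculation; a difference of 1.0 kcal/mol or less is too close to call; above that, the lower reaction energy is the more negative or less positive one; a reaction energy is, for both members, the difference between the separate, relaxed molecules of the two sides, left-hand side subtracted from right-hand side; the reaction energies compared are electronic ones, from the single level B3LYP-D3(BJ)/def2-SVP. In the gas phase the cyclobutyl member shows a reaction energy of -23.2 kcal/mol, the hydrogen member one of -24.9 kcal/mol: a difference of 1.7 kcal/mol, and the hydrogen member lies lower. Taken in a conductor-like polarizable continuum model of acetonitrile, the reaction energy is -22.8 kcal/mol in the cyclobutyl member's case and -24.8 kcal/mol in the hydrogen member's: the hydrogen member is lower in reaction energy by 2.0 kcal/mol. The difference, the hydrogen member's reaction energy less the cyclobutyl member's, is itself a reaction energy: that of a formal exchange, the hydrogen member's reaction run forwards and the cyclobutyl member's run backwards. Putting the conductor-like model of acetonitrile in place of the gas phase shifts the cyclobutyl member's reaction energy by +0.4 kcal/mol and the hydrogen member's by +0.1 kcal/mol; that takes the difference from -1.7 kcal/mol to -2.0 kcal/mol: a change of 0.3 kcal/mol. For this class the count runs over 319 pairs, which draw on 277 reactions: a reaction energy shifts by 1.5 kcal/mol in the median, a difference by 0.7 kcal/mol (sizes only); eight in ten differences change by 1.3 kcal/mol at most; a lower member can be named in the gas phase in 233 pairs: in the conductor-like model of acetonitrile the same member is lower in 207, the other in none, and the call is too close in 26; this pair is one of the pairs counted for the class. Looking ahead to the next pair of this class, estimate the difference in the conductor-like model of acetonitrile by the one in the gas phase; eight times out of ten the two lie within 1.3 kcal/mol; in 207 of the 233 ranked pairs the lower member stays the same; one reaction energy alone shifts by 1.5 kcal/mol in the median, at least double the 0.7 kcal/mol of a difference; what is measured is the change of medium, not the error of the continuum model. Held against that rule, this pair's difference changes by 0.3 kcal/mol, within the rule's 1.3 kcal/mol; the hydrogen member stays the lower member, in the gas phase and in the conductor-like model of acetonitrile.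

How often such an estimate holds was counted on some computed cases of the class; for further cases it may hold less often.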